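The structures of `CC[S+:6]([CH2:7][CH3:4])[CH-:1]c1ccc(F)cc1>>[CH2:4]=[CH2:7].CC[S:6][CH2:1]c1ccc(F)cc1` place a para-fluorophenyl ring and a formal negative charge on C1, and C1 is bonded to S6, which carries the formal positive charge. S6 also bears two ethyl groups. In one of them C7 is the carbon on sulfur, and C4, its methyl end, holds H4. On the product side stand ethylene, made of C4 and C7, and a neutral sulfide in which C1 holds the former H4. Two bonds break and one forms: H4-C4 and C7-S6 break, and H4-C1 forms. C4-C7 rises to a double bond.

The step drawn here, read from left to right, is an alpha',beta elimination of a free sulfonium ylide over five centres, the ylide carbon taking the beta hydrogen, giving an alkene and a sulfide.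

A blind forecast from the structures alone serves as the reference for this case. The forecaster reasoned that the benzylic carbanion at C1 would be a moderately weak base under the pull of the para-fluorine. It reasoned that hydrogen transfer from an unactivated carbon would not come free. It expected a bent geometry for the transfer as well. The forecaster argued that the cleaving carbon-sulfur bond would be weak and that the developing pi bond would help the transition state. For the overall energy, the forecaster reasoned that collapsing the charge separation of the reactant into two closed-shell neutrals would be strongly favourable. It expected the new carbon-hydrogen bond at C1 and the new pi bond to repay the two bonds lost. A clearly downhill step would then be expected.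

The setting, unless another is named: electronic energy, ωB97M-V/def2-TZVP//B3LYP-D3(BJ)/def2-SVP, the gas phase, with a barrier measured from the reactant at its lowest located minimum. The calculation finds a 22.5 kcal/mol barrier at ωB97M-V/def2-TZVP//B3LYP-D3(BJ)/def2-SVP in the gas phase, in electronic energy, above the reactant at its lowest located minimum. The blind forecast of 24.0 kcal/mol for the barrier in electronic energy above the reactant at its lowest located minimum at ωB97M-V/def2-TZVP//B3LYP-D3(BJ)/def2-SVP in the gas phase lies 1.5 kcal/mol over the calculated value and counts as a hit.

The path itself begins in a minimum of its own, and that minimum offers a second starting point for the count. Counted from there, the step has a 21.2 kcal/mol barrier at ωB97M-V/def2-TZVP//B3LYP-D3(BJ)/def2-SVP in the gas phase, in electronic energy, above the minimum at the reactant end of the path.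

The same structures can be taken to other levels of theory. Keeping the structures of the saddle point and of the minima on both sides as B3LYP-D3(BJ)/def2-SVP gave them, the barrier in electronic energy above the reactant at its lowest located minimum in the gas phase is 13.0 kcal/mol at B3LYP-D3(BJ)/def2-SVP, 17.7 kcal/mol at M06-2X/6-311+G(d,p), 18.7 kcal/mol at PBE0-D3(BJ)/def2-TZVP, 18.1 kcal/mol at ωB97X-D/6-311+G(d,p) and 22.5 kcal/mol at ωB97M-V/def2-TZVP. Each shift is then read against the level of the geometry. Going from B3LYP-D3(BJ)/def2-SVP to M06-2X/6-311+G(d,p)//B3LYP-D3(BJ)/def2-SVP, in electronic energy in the gas phase, raises the barrier, counted from the reactant at its lowest located minimum, by 4.7 kcal/mol. In the same comparison, going from B3LYP-D3(BJ)/def2-SVP to PBE0-D3(BJ)/def2-TZVP//B3LYP-D3(BJ)/def2-SVP, in electronic energy in the gas phase, raises the barrier, counted from the reactant at its lowest located minimum, by 5.7 kcal/mol. Going from B3LYP-D3(BJ)/def2-SVP to ωB97X-D/6-311+G(d,p)//B3LYP-D3(BJ)/def2-SVP, in electronic energy in the gas phase, raises the barrier, counted from the reactant at its lowest located minimum, by 5.1 kcal/mol.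

The medium comes last, and these shifts stay at the level of the geometry. Going from the gas phase to a conductor-like polarizable continuum model of acetonitrile at B3LYP-D3(BJ)/def2-SVP, in electronic energy, raises the barrier, counted from the reactant at its lowest located minimum, by 2.6 kcal/mol, and going from the gas phase to the SMD (solvation model based on density) continuum model of acetonitrile at B3LYP-D3(BJ)/def2-SVP, in electronic energy, raises the barrier, counted from the reactant at its lowest located minimum, by 3.0 kcal/mol. Going from the gas phase to a conductor-like polarizable continuum model of toluene at B3LYP-D3(BJ)/def2-SVP, in electronic energy, raises the barrier, counted from the reactant at its lowest located minimum, by 1.3 kcal/mol, and going from the gas phase to the SMD (solvation model based on density) continuum model of toluene at B3LYP-D3(BJ)/def2-SVP, in electronic energy, raises the barrier, counted from the reactant at its lowest located minimum, by 1.4 kcal/mol.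

There remains the question of where the step leads. The step ends with a -23.9 kcal/mol reaction energy at ωB97M-V/def2-TZVP//B3LYP-D3(BJ)/def2-SVP in the gas phase, in electronic energy, between the minima at the two ends of the path. The geometry's own level gives a -24.8 kcal/mol reaction energy at B3LYP-D3(BJ)/def2-SVP in the gas phase, in electronic energy, between the minima at the two ends of the path. The step also shows a -21.2 kcal/mol reaction energy at ωB97M-V/def2-TZVP//B3LYP-D3(BJ)/def2-SVP in the gas phase, in electronic energy, between the separate, relaxed molecules of the two sides. The blind forecast of -30.0 kcal/mol for the reaction energy in electronic energy between the separate, relaxed molecules of the two sides at ωB97M-V/def2-TZVP//B3LYP-D3(BJ)/def2-SVP in the gas phase lies 8.8 kcal/mol under the calculated value.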